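`COC(OC)/[C:8](=[CH:1]/[N-:7][N+:10]#[C:2]C)[CH3:5]`

The bond H5-C2 has to be made and the bond H5-C5 has to be broken in `COC(OC)/[C:8](=[CH:1]/[N-:7][N+:10]#[C:2]C)[CH3:5]>>COC(OC)[C:8](/[CH:1]=[N:7]\[N:10]=[CH:2]\C)=[CH2:5]`. The step drawn here, read from left to right, is a [1,6] shift of hydrogen from a methyl group, cis to the dipole on the far carbon of the vinyl group, to the nitrile carbon of an N-vinyl nitrile imine, giving an azine. This shift is one of two rival steps of this nitrile imine, and this calculation does not show it to beat the other, ring closure to a 4H-pyrazole.

The left-hand molecule is an open chain with two formal charges on neighbouring nitrogens: N7 carries the negative charge and N10 the positive one. N10 is triply bonded to C2, and the one other substituent on C2 is a methyl group. C1 carries one hydrogen and is bonded to N7 and, by a double bond, to C8. Besides C1, C8 bears a dimethoxymethyl group and the methyl carbon C5, which has H5 among its three hydrogens. The right-hand molecule is an open chain as well, and it is drawn with both formal charges gone. C5 has become a methylene end with two hydrogens, and C2 now carries the former H5, its methyl group and N10. The drawing shifts the multiple bonds along the chain from C5 to C2. C5-C8 rises to a double bond, and C8-C1 drops to a single bond. C1-N7 rises to a double bond, and N10-C2 drops from a triple to a double bond. Each nitrogen of the azine is thereby doubly bonded to one carbon, N7 to C1 and N10 to C2.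

The energies are electronic, in the gas phase; each reaction energy is taken between the reactant and the product, each at its lowest located minimum; one set of geometries, optimised at B3LYP-D3(BJ)/def2-SVP, serves both levels. This step's reaction energy is -21.4 kcal/mol at M06-2X/def2-TZVP and -24.5 kcal/mol at ωB97M-V/def2-TZVP; the shift is -3.1 kcal/mol. Among the 99 steps counted for this class, the shift has its median at -3.7 kcal/mol; -5.1 kcal/mol to -2.9 kcal/mol holds eight of ten; this step is among those counted and lies inside that span. With a further step of this class in hand, the class's rule gives that step's reaction energy at ωB97M-V/def2-TZVP as the one at M06-2X/def2-TZVP less 3.7 kcal/mol, usually to within 1.4 kcal/mol (how far that span reaches from its median); what the margin covers is the shift's spread among the counted steps, not the error of either level. Worked on this step, -21.4 kcal/mol less 3.7 kcal/mol makes -25.1 kcal/mol; at ωB97M-V/def2-TZVP the calculation gives -24.5 kcal/mol, a gap of 0.6 kcal/mol, inside the margin; taken over unchanged, the value at M06-2X/def2-TZVP would lie 3.1 kcal/mol from the one at ωB97M-V/def2-TZVP.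

How often such an estimate holds was counted on some computed cases of the class; for further cases it may hold less often.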